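Start with what you can read off the drawing. Here is the step: `[N-:3]=[N+:8]=[O:6].CC(=O)N[C:2](C)=[CH2:7]>>CC(=O)N[C@:2]1(C)[N:3]=[N:8][O:6][CH2:7]1`. What sits on the reacting atoms? C2 carries a methyl group and the nitrogen of an acetamido group, while C7 is a methylene end. In the other partner, `[N-:3]=[N+:8]=[O:6]`, N3 is the terminal nitrogen, N8 the central atom and O6 the far end. Two new bonds form, O6-C7 and N3-C2, and a ring of five atoms closes through C2, N3, N8, O6 and C7.

The step drawn here, read from left to right, is a 1,3-dipolar cycloaddition of nitrous oxide to an alkene.

What would a forecaster say from these structures alone? The forecaster judged nitrous oxide a poor dipole with a strongly bound pi system. It reasoned that breaking up that bonding should cost distortion before the new bonds had developed. It expected the acetamido group to push electron density onto C7 and to lower the barrier noticeably. It reasoned that trading two pi bonds for two sigma bonds should release energy, and that the stable dipole lost and the weak ring formed should give some of it back. It expected a downhill step overall.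

So how high is the barrier? From here on, energies are given in electronic energy at ωB97M-V/def2-TZVP//B3LYP-D3(BJ)/def2-SVP in the gas phase and a barrier is counted from the complex of the two partners, unless something else is named. The calculation gives a barrier of 36.6 kcal/mol at ωB97M-V/def2-TZVP//B3LYP-D3(BJ)/def2-SVP in the gas phase, in electronic energy, above the complex of the two partners. The blind forecast of 23.0 kcal/mol for the barrier in electronic energy above the complex of the two partners at ωB97M-V/def2-TZVP//B3LYP-D3(BJ)/def2-SVP in the gas phase came out 13.6 kcal/mol too low.

That is one number for one saddle point, so let us change the kind of energy. With zero-point energy you have a barrier of 36.9 kcal/mol at ωB97M-V/def2-TZVP//B3LYP-D3(BJ)/def2-SVP in the gas phase, in electronic energy with zero-point energy, above the complex of the two partners.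

The enthalpy of activation is the difference in heat content between the saddle point and its starting point, with zero-point and thermal energy included. For this step you arrive at a barrier of 35.7 kcal/mol at ωB97M-V/def2-TZVP//B3LYP-D3(BJ)/def2-SVP in the gas phase, in enthalpy, above the complex of the two partners.

What does free energy do? You now read a barrier of 39.2 kcal/mol at ωB97M-V/def2-TZVP//B3LYP-D3(BJ)/def2-SVP in the gas phase, in free energy (harmonic, 1 atm), above the complex of the two partners. Change the treatment of the low modes and the standard state and you reach a barrier of 38.5 kcal/mol at ωB97M-V/def2-TZVP//B3LYP-D3(BJ)/def2-SVP in the gas phase, in free energy (low modes after Grimme, 1 M), above the complex of the two partners.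

Now keep the structures and change the method. On the geometries optimised at B3LYP-D3(BJ)/def2-SVP, the saddle point's and those of the minima on both sides, the barrier in electronic energy above the complex of the two partners in the gas phase comes to 32.3 kcal/mol at B3LYP-D3(BJ)/def2-SVP, 31.5 kcal/mol at B3LYP/6-31G(d), 36.8 kcal/mol at M06-2X/6-311+G(d,p), 32.7 kcal/mol at PBE0-D3(BJ)/def2-SVP and 36.6 kcal/mol at ωB97M-V/def2-TZVP. Take one of these against the geometries' own level: in electronic energy in the gas phase, the change from B3LYP-D3(BJ)/def2-SVP to M06-2X/6-311+G(d,p)//B3LYP-D3(BJ)/def2-SVP raises the barrier, counted from the complex of the two partners, by 4.5 kcal/mol.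

Last, what does a continuum medium do to the barrier? Take one model in two media. First, going from the gas phase to the SMD (solvation model based on density) continuum model of toluene at B3LYP-D3(BJ)/def2-SVP, in electronic energy, moves the barrier, counted from the complex of the two partners, by 0.5 kcal/mol: the two values count as about the same. Then, going from the gas phase to the SMD (solvation model based on density) continuum model of acetonitrile at B3LYP-D3(BJ)/def2-SVP, in electronic energy, moves the barrier, counted from the complex of the two partners, by 0.9 kcal/mol: the two values count as about the same.

Where does the step lead? The step has a reaction energy of -6.0 kcal/mol at ωB97M-V/def2-TZVP//B3LYP-D3(BJ)/def2-SVP in the gas phase, in electronic energy, between the minima at the two ends of the path. The blind forecast of -17.0 kcal/mol for the reaction energy in electronic energy between the minima at the two ends of the path at ωB97M-V/def2-TZVP//B3LYP-D3(BJ)/def2-SVP in the gas phase came out 11.0 kcal/mol too low.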